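In `CO[C:6]([CH:7]=[CH2:3])=[CH2:2].N#C[C:4]#[C:5]C#N>>CO[C:6]1=[CH:7][CH2:3][C:4](C#N)=[C:5](C#N)[CH2:2]1` two bonds have to be made, C3-C4 and C2-C5. The step drawn here, read from left to right, is a Diels-Alder reaction with an alkyne as the dienophile. The left side holds two molecules. One is the diene, a chain of four carbons running C2, C6, C7, C3, with double bonds C6-C2 and C3-C7 at its two ends and a methoxy group on C6. The other is the alkyne, whose triple bond joins C4 and C5. The right side holds one molecule, a ring of six carbons running C2, C6, C7, C3, C4, C5. Nothing has to come apart completely on the way across: each atom pair bonded on the left is still bonded on the right, and what changes there is the drawn order. C6-C2 drops to a single bond, and C3-C7 drops to a single bond as well. C7-C6 rises to a double bond. C4-C5 goes from triple to double. As for what sits at the reacting atoms, C2 and C3 are methylene ends with two hydrogens each, and C4 and C5 each carry a cyano group. C2, the partner of C5, is the end attached to the methoxy-bearing C6, and C3, the partner of C4, is attached to C7, which has one hydrogen. In this class two molecules become one; the geometries, the harmonic frequencies and the energies all come from one level, B3LYP-D3(BJ)/def2-SVP in the gas phase; both reaction energies are taken between the separate, relaxed molecules of the two sides, the reactant side's energy being taken off the product side's. For this step the calculation gives a reaction energy of -67.9 kcal/mol in electronic energy and of -63.6 kcal/mol with zero-point energy: its correction is +4.3 kcal/mol. The correction is a change in zero-point energy, the energy that every vibration keeps even at absolute zero: one molecule made from two has more vibrations than the two had together. Class aside, over 22,029 computed steps in which two molecules become one, none larger than 28 non-hydrogen atoms, the corrections centre on a median of +4.5 kcal/mol, with four in five between +3.4 kcal/mol and +5.6 kcal/mol; for a step whose class is not counted, that gives: electronic reaction energy plus 4.5 kcal/mol, margin 1.1 kcal/mol. That margin comes from the classes counted, most of them cycloadditions, and holds less often outside them. Within the class, over 121 counted steps, the correction has its median at +4.5 kcal/mol; +3.7 kcal/mol to +5.2 kcal/mol holds four of five; this step lies inside that range. The reaction energy with zero-point energy of a further step of this class is estimated by its electronic reaction energy plus 4.5 kcal/mol, the margin being 0.8 kcal/mol, as far as that range reaches from the median; both margins are on the correction between the two kinds of energy, neither on the level's own error. On this step the coarser rule gives -63.4 kcal/mol against -63.6 kcal/mol computed: 0.2 kcal/mol apart, inside the coarser rule's margin of 1.1 kcal/mol. With the class's median instead, -67.9 kcal/mol plus 4.5 kcal/mol makes -63.4 kcal/mol, 0.2 kcal/mol away from the computed -63.6 kcal/mol, inside the class's margin of 0.8 kcal/mol; here the two rules come equally near.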